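`FC(F)(F)[C:3]([CH:4]=[C:2]=[O:10])=[O:1].Fc1ccc([C:9]#[CH:7])cc1>>Fc1ccc(-[c:9]2[c:2](=[O:10])[cH:4][c:3](C(F)(F)F)[o:1][cH:7]2)cc1`

`FC(F)(F)[C:3]([CH:4]=[C:2]=[O:10])=[O:1].FC(F)(F)[C:9]#[CH:7]>>FC(F)(F)[c:3]1[cH:4][c:2](=[O:10])[c:9](C(F)(F)F)[cH:7][o:1]1`

The pair shown is made of two reactions of a single class: from left to right as drawn, a [4+2] cycloaddition of an alpha-oxoketene with an alkyne to a 4H-pyran-4-one each time.

Only the group on C9 differs between the two reactions: the 4-fluorophenyl member has a 4-fluorophenyl ring there, and the trifluoromethyl member has a trifluoromethyl group. The left-hand side of each reaction holds two separate molecules. One is the same in both members: a ketene in which C2 carries O10 and is double-bonded to C4, while C4 is joined to C3, the ketone carbon that carries O1 and a trifluoromethyl group. The other is a terminal alkyne, with its hydrogen on C7 and the varied group on C9. The right-hand side holds one molecule, with a six-membered ring that contains one oxygen. That ring runs O1, C3, C4, C2, C9, C7 and closes back on O1. The new bonds are O1-C7 and C2-C9. None is gone outright, but some bonds between atoms that stay joined are drawn differently. O1-C3 drops to a single bond, C4-C2 drops to a single bond, C3-C4 rises to a double bond, and the C7-C9 triple bond becomes a double bond. The varied group sits directly on C9, an atom whose bonds change, on both sides: on an alkyne carbon at the left, and on the ring carbon bonded to C2 and C7 at the right. The product of the trifluoromethyl member carries two trifluoromethyl groups, on C3 and on C9.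

Either member's reaction energy is a difference between the separate, relaxed molecules of the two sides: right-hand side less left-hand side; two reaction energies within 1.0 kcal/mol of each other are too close to call; otherwise the more negative one is named as the lower; the level B3LYP-D3(BJ)/def2-SVP and the gas phase are common to the four reaction energies; neither kind of energy has structures of its own: structures and harmonic frequencies are those of B3LYP-D3(BJ)/def2-SVP; each free energy is that of ideal gases at 1 atm and 298.15 K; a product that is one molecule has less free motion than the two reactants had, and only the free energy counts that loss of entropy.

In electronic energy, -61.2 kcal/mol is computed as the reaction energy of the 4-fluorophenyl member, -66.5 kcal/mol as that of the trifluoromethyl member; the trifluoromethyl member's reaction energy is the lower of the two, by 5.3 kcal/mol.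

In free energy the 4-fluorophenyl member shows a reaction energy of -41.5 kcal/mol, the trifluoromethyl member one of -47.0 kcal/mol, so that the trifluoromethyl member lies 5.5 kcal/mol lower.

The difference, the trifluoromethyl member's reaction energy less the 4-fluorophenyl member's, is itself a reaction energy: that of a formal exchange, the trifluoromethyl member's reaction run forwards and the 4-fluorophenyl member's run backwards.

The shifts from electronic energy to free energy are +19.7 kcal/mol (the 4-fluorophenyl member) and +19.5 kcal/mol (the trifluoromethyl member); the difference was -5.3 kcal/mol and becomes -5.5 kcal/mol: a change of 0.2 kcal/mol.

From 229 reactions of this class 333 pairs were formed and counted: one reaction energy shifts by 18.8 kcal/mol and a pair's difference by 0.5 kcal/mol (median sizes); in eight pairs out of ten the difference changes by 1.1 kcal/mol at most; a lower member is named in electronic energy in 217 pairs; in free energy that member stays lower in 201, gives way in none, and the call is too close in 16; this pair is part of that count.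

In the case of one more pair from this class, take the difference in free energy to be its value in electronic energy: within 1.1 kcal/mol of that value eight times out of ten; the lower member stays the lower in 201 of 217 pairs that can be ranked; one reaction energy alone shifts by 18.8 kcal/mol in the median, at least double the 0.5 kcal/mol of a difference; what is measured is the change of the kind of energy, not the error of the harmonic treatment.

In this pair the difference changes by 0.2 kcal/mol, within the rule's 1.1 kcal/mol; and the trifluoromethyl member keeps the lower reaction energy from electronic energy to free energy.

How often such an estimate holds was counted on some computed cases of the class; for further cases it may hold less often.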